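Look at the starting molecule, `C[C:6](C)=[CH:9][N:3]=[C:2]=O`, and read it atom by atom. C6 carries two methyl groups and is joined by a double bond to C9, which bears one hydrogen. C9 is bonded to N3, and N3 opens the isocyanate group: a double bond to C2, and C2 holds a double bond to oxygen. So you have a chain of four reacting atoms, C6, C9, N3 and C2, with the two methyl groups at one end and the oxygen at the other.

Now look at the product, `C[C:6]1(C)[C:2](=O)[N:3]=[CH:9]1`. What has happened? The two ends of the chain have met. C6-C2 forms, and a ring closes. C6-C9 drops to a single bond. C9-N3 rises to a double bond. N3-C2 drops to a single bond. The oxygen stays doubly bonded to C2, and both methyl groups stay on C6, which now has four carbon neighbours. At the saddle point the reacting atoms form a ring of four atoms.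

That is all the drawings tell you. How high is the climb to that saddle point? And how much does the answer move when the same geometries are handed to another level of theory? The saddle point and the minima on both sides were optimised at B3LYP-D3(BJ)/def2-SVP; every other level is a single point on those geometries.

You need a convention for the energies: what follows is electronic energy at B3LYP-D3(BJ)/def2-SVP in the gas phase wherever nothing else is named, with each barrier counted from the minimum at the reactant end of the path. For the geometry's own level the calculation gives a barrier of 52.7 kcal/mol in electronic energy above the minimum at the reactant end of the path at B3LYP-D3(BJ)/def2-SVP in the gas phase. The product end of the path lies at a reaction energy of 27.9 kcal/mol in electronic energy between the minima at the two ends of the path at B3LYP-D3(BJ)/def2-SVP in the gas phase.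

Stay with the same functional and basis set and leave out the dispersion term. What do you get? The calculation gives a barrier of 53.2 kcal/mol in electronic energy above the minimum at the reactant end of the path at B3LYP/def2-SVP//B3LYP-D3(BJ)/def2-SVP in the gas phase, and beside it a reaction energy of 28.2 kcal/mol in electronic energy between the minima at the two ends of the path at B3LYP/def2-SVP//B3LYP-D3(BJ)/def2-SVP in the gas phase. As for the term itself, at B3LYP-D3(BJ)/def2-SVP, in electronic energy, the D3(BJ) dispersion term moves the barrier, counted from the minimum at the reactant end of the path, by 0.5 kcal/mol, which counts as about the same.

Now change both the functional and the basis set. Here the calculation gives a barrier of 47.4 kcal/mol in electronic energy above the minimum at the reactant end of the path at ωB97M-V/def2-TZVP//B3LYP-D3(BJ)/def2-SVP in the gas phase. For the two ends of the path it gives a reaction energy of 19.4 kcal/mol in electronic energy between the minima at the two ends of the path at ωB97M-V/def2-TZVP//B3LYP-D3(BJ)/def2-SVP in the gas phase. And the shift in the barrier? Going from B3LYP-D3(BJ)/def2-SVP to ωB97M-V/def2-TZVP//B3LYP-D3(BJ)/def2-SVP, in electronic energy in the gas phase, lowers the barrier, counted from the minimum at the reactant end of the path, by 5.3 kcal/mol.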